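`CS[C:8](=[S:6])[O:2][C@H:1](C(C)(C)C)[CH2:3][N+](=O)[O-]`

C1 carries a tert-butyl group, one hydrogen and the oxygen O2, and it is bonded to C3, which bears the nitro group and two hydrogens, one of them H3. O2 links C1 to C8, and C8 holds the sulfur S6 by a double bond and also carries a sulfur with a methyl group. Written out, the step is `CS[C:8](=[S:6])[O:2][C@H:1](C(C)(C)C)[CH2:3][N+](=O)[O-]>>CS[C:8]([SH:6])=[O:2].CC(C)(C)/[CH:1]=[CH:3]/[N+](=O)[O-]`.

As drawn, from left to right, this step is a Chugaev elimination.

In the same step, H3-S6 forms, H3-C3 breaks and C1-O2 breaks, while C3-C1 rises to a double bond, O2-C8 rises to a double bond and C8-S6 drops to a single bond. The reacting atoms form a ring of six atoms at the transition state.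

From these structures one would expect the nitro group to make H3 acidic and to polarise the H3-C3 bond toward loss of a proton. The forecaster reasoned that negative character developing on C3 would be stabilised by the nitro group. That should lower the barrier noticeably below that of an unactivated analogue, and the tert-butyl group on C1 should help further. For the overall energy, the forecaster reasoned that a much stronger carbon-oxygen double bond would replace the carbon-sulfur double bond, and that the new double bond would gain conjugation with the nitro group. It expected these gains to outweigh the carbon-oxygen and carbon-hydrogen single bonds lost, leaving the step downhill in electronic energy.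

For the numbers that follow, energies are given in electronic energy at ωB97M-V/def2-TZVP//B3LYP-D3(BJ)/def2-SVP in the gas phase, unless something else is named, and a barrier is counted from the reactant at its lowest located minimum. The calculation finds a 38.8 kcal/mol barrier in electronic energy above the reactant at its lowest located minimum at ωB97M-V/def2-TZVP//B3LYP-D3(BJ)/def2-SVP in the gas phase. The blind forecast of 27.0 kcal/mol for the barrier in electronic energy above the reactant at its lowest located minimum at ωB97M-V/def2-TZVP//B3LYP-D3(BJ)/def2-SVP in the gas phase was 11.8 kcal/mol too low.

The same saddle point can be quoted in other kinds of energy. Adding the vibrational zero point, the step shows a 33.3 kcal/mol barrier in electronic energy with zero-point energy above the reactant at its lowest located minimum at ωB97M-V/def2-TZVP//B3LYP-D3(BJ)/def2-SVP in the gas phase. As an enthalpy, the climb comes out as a 33.6 kcal/mol barrier in enthalpy above the reactant at its lowest located minimum at ωB97M-V/def2-TZVP//B3LYP-D3(BJ)/def2-SVP in the gas phase.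

The free energy of activation is the difference in Gibbs free energy between the transition state and the reactant, the quantity that enters the rate of a step. With every mode treated as harmonic, the step has a 32.6 kcal/mol barrier in free energy (harmonic, 1 atm) above the reactant at its lowest located minimum at ωB97M-V/def2-TZVP//B3LYP-D3(BJ)/def2-SVP in the gas phase. A different treatment of the low modes yields a 32.8 kcal/mol barrier in free energy (low modes after Grimme, 1 atm) above the reactant at its lowest located minimum at ωB97M-V/def2-TZVP//B3LYP-D3(BJ)/def2-SVP in the gas phase. Changing the standard state gives a 32.8 kcal/mol barrier in free energy (low modes after Grimme, 1 M) above the reactant at its lowest located minimum at ωB97M-V/def2-TZVP//B3LYP-D3(BJ)/def2-SVP in the gas phase.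

The path ends with a reaction energy of -3.0 kcal/mol in electronic energy between the minima at the two ends of the path at B3LYP-D3(BJ)/def2-SVP in the gas phase. The step has a reaction energy of -2.7 kcal/mol in electronic energy between the minima at the two ends of the path at ωB97M-V/def2-TZVP//B3LYP-D3(BJ)/def2-SVP in the gas phase. The calculation gives a reaction energy of 12.0 kcal/mol in electronic energy between the separate, relaxed molecules of the two sides at ωB97M-V/def2-TZVP//B3LYP-D3(BJ)/def2-SVP in the gas phase. The blind forecast of -9.0 kcal/mol for the reaction energy in electronic energy between the separate, relaxed molecules of the two sides at ωB97M-V/def2-TZVP//B3LYP-D3(BJ)/def2-SVP in the gas phase was 21.0 kcal/mol too low.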